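`CC(C)[C:8]1=[C:9](C)[C@@H:3]2CC[C@H:4]1[C:7]2=[O:2]`

The question is how high the barrier of this step stands and from where that height is counted. C8 carries the isopropyl group and C9 the methyl group, and these two carbons share a double bond as drawn. C8 is bonded to C4 and C9 to C3, while the carbonyl carbon C7, with its oxygen O2, bridges C3 and C4. The step as drawn is `CC(C)[C:8]1=[C:9](C)[C@@H:3]2CC[C@H:4]1[C:7]2=[O:2]>>CC(C)[C:8]1=[CH:4]CC[CH:3]=[C:9]1C.[C-:7]#[O+:2]`. As drawn, from left to right, this step is a cheletropic loss of carbon monoxide from a cyclic ketone to a diene. Bonds C4-C7 and C3-C7 break, and C7 leaves with O2 as carbon monoxide. C4-C8 rises to a double bond, C9-C3 rises to a double bond, C7-O2 rises to a triple bond, and C8-C9 drops to a single bond.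

The forecaster reasoned that the angles at C7 were pinched and that breaking the two bonds would bring relief. The forecaster expected the C8-C9 double bond to lie in the right orientation for carbon monoxide to be expelled as the new double bonds formed. The forecaster thought the isopropyl and methyl groups would nudge the barrier down a little. The forecaster concluded that the step should be easy. The forecaster expected the products to lie clearly below the reactant. It reasoned that the strong triple bond of carbon monoxide and the conjugation of the diene would pay for that.

For the numbers, unless something else is named, an energy here is an electronic energy at ωB97M-V/def2-TZVP on geometries from B3LYP-D3(BJ)/def2-SVP in the gas phase, and a barrier is counted from the reactant at its lowest located minimum. The climb to the saddle point comes out as a 40.5 kcal/mol barrier in electronic energy above the reactant at its lowest located minimum at ωB97M-V/def2-TZVP//B3LYP-D3(BJ)/def2-SVP in the gas phase. The blind forecast of 21.0 kcal/mol for the barrier in electronic energy above the reactant at its lowest located minimum at ωB97M-V/def2-TZVP//B3LYP-D3(BJ)/def2-SVP in the gas phase was 19.5 kcal/mol too low.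

Where can the count begin? The path has a starting point of its own, and from there the calculation gives a 40.5 kcal/mol barrier in electronic energy above the minimum at the reactant end of the path at ωB97M-V/def2-TZVP//B3LYP-D3(BJ)/def2-SVP in the gas phase.

Next comes the level of theory, with the geometries kept. On the geometries optimised at B3LYP-D3(BJ)/def2-SVP, the saddle point's and those of the minima on both sides, the barrier in electronic energy above the reactant at its lowest located minimum in the gas phase comes to 36.8 kcal/mol at B3LYP-D3(BJ)/def2-SVP, 34.3 kcal/mol at B3LYP-D3(BJ)/def2-TZVP, 37.7 kcal/mol at M06-2X/def2-TZVP, 42.6 kcal/mol at ωB97X-D/def2-TZVP and 40.5 kcal/mol at ωB97M-V/def2-TZVP. Taking the geometries' own level as the reference, in electronic energy in the gas phase, the change from B3LYP-D3(BJ)/def2-SVP to B3LYP-D3(BJ)/def2-TZVP//B3LYP-D3(BJ)/def2-SVP lowers the barrier, counted from the reactant at its lowest located minimum, by 2.5 kcal/mol. Against that same reference, in electronic energy in the gas phase, the change from B3LYP-D3(BJ)/def2-SVP to M06-2X/def2-TZVP//B3LYP-D3(BJ)/def2-SVP moves the barrier, counted from the reactant at its lowest located minimum, by 0.9 kcal/mol, which counts as about the same. The last comparison is this one: in electronic energy in the gas phase, the change from B3LYP-D3(BJ)/def2-SVP to ωB97X-D/def2-TZVP//B3LYP-D3(BJ)/def2-SVP raises the barrier, counted from the reactant at its lowest located minimum, by 5.8 kcal/mol.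

What remains is where the step leads. The path closes with a reaction energy in electronic energy between the minima at the two ends of the path at ωB97M-V/def2-TZVP//B3LYP-D3(BJ)/def2-SVP in the gas phase that comes to 9.1 kcal/mol. The same path also comes with a reaction energy in electronic energy between the minima at the two ends of the path at B3LYP-D3(BJ)/def2-SVP in the gas phase that comes to 10.8 kcal/mol. A third count has a reaction energy in electronic energy between the separate, relaxed molecules of the two sides at ωB97M-V/def2-TZVP//B3LYP-D3(BJ)/def2-SVP in the gas phase that comes to 10.4 kcal/mol. The blind forecast of -22.0 kcal/mol for the reaction energy in electronic energy between the separate, relaxed molecules of the two sides at ωB97M-V/def2-TZVP//B3LYP-D3(BJ)/def2-SVP in the gas phase was 32.4 kcal/mol too low.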